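`FC(F)(F)c1n[n:2](C)[c:1](c1)[C:3](=[O:6])[NH:4][c:7]1c(cc(cc1)S(=O)(N1CCCC1)=O)[NH2:5]`

You asked what it takes to turn the amide in this molecule. Begin at the pyrrolidine ring, whose nitrogen is bonded to the sulfonyl sulfur. That sulfur sits on a benzene ring across from C7, and the ring carbon beside C7 carries an amino group holding H5. C7 is bonded to N4, which holds H4, and N4 to C3, which carries O6 and a pyrazole ring. The moving part is C3-N4. No bond forms or breaks: this is a rotation about the bond from carbon to nitrogen of an N-aryl amide. The figures have one origin. The coordinates and energies are those of OrbMol v2, which is a neural network potential.

A forecaster saw a note on the starting form, the drawing and the kind of step, and no number. It read the start as a less favoured cis-type amide, with the aryl group facing the pyrazole, and the end as the usual trans-type amide, so it judged the motion downhill. It reasoned that the turn relieved crowding between the rings, let the amino group donate a hydrogen bond through H5 to O6, and allowed better alignment of amide and benzene ring. For the barrier it looked to the overlap between the lone pair of N4 and the carbonyl, already weakened by the benzene ring and its withdrawing sulfonyl group. It counted the barrier from the stable trans side, then took off the gap to the higher start. At the transition state it pictured N4 going pyramidal, with C3-N4 stretching.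

Now the calculation. OrbMol v2 imitates ωB97M-V/def2-TZVPD. The side of O6 is held by H4 at the start and by C7 at the end. Energies are gas-phase electronic energy, counted from the starting minimum. The path crosses a saddle point 11.0 kcal/mol above the start. The barrier belongs to one starting conformer. The forecast of 10.5 kcal/mol for the barrier turned out 0.5 kcal/mol too low. The path also has a return barrier of 13.7 kcal/mol. Counted from the start, the final form is 2.7 kcal/mol lower. The guess of -6.0 kcal/mol for end minus start proved 3.3 kcal/mol too low. C3-N4 runs from 1.37 Å through 1.44 Å at the transition state to 1.36 Å. On the axis at the transition state the forecaster named 1.43 Å, which is 0.01 Å too short. At the transition state the angle sum at N4 comes to about 330°; it is 360° at the start and 359° at the end. The dihedral angle O6-C3-N4-H4 goes from about 5° at the start to 65° in the transition state and to about -175° at the end. The dihedral angle O6-C3-N4-C7 is about -175° at the start, -56° at the transition state and about -5° at the end. At the saddle point both groups on N4 lean toward O6, one on each face of the carbonyl plane. H5···O6 measures 2.2 Å at the transition state, against 3.4 Å at the start and 2.0 Å at the end. The twist about C1-C3 (zero when flat) goes from about 20° at the start to about 0° in the transition structure and to about 0° at the end. At the start C3-O6 is 1.22 Å, at the transition state 1.21 Å, at the end 1.22 Å. Only one of the two ways over the top was followed.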